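`[CH2:7]=[NH+:5][CH2-:6].CN(C)C(=O)C[C:3]#[CH:2]`

The ring in which the bonds change has five atoms: C7, N5 and C6 of one partner, C2 and C3 of the other, as drawn in `[CH2:7]=[NH+:5][CH2-:6].CN(C)C(=O)C[C:3]#[CH:2]>>CN(C)C(=O)C[C:3]1=[CH:2][CH2:7][NH:5][CH2:6]1`. The partner with N5 is a chain of three atoms with a formal charge on two of them: N5 bears one hydrogen and a positive charge, C7 is a methylene end joined to N5 by a double bond, and C6 is a methylene end with a negative charge. The other partner is an alkyne with a triple bond between C2 and C3. C2 is its terminal carbon and bears one hydrogen; C3 bears a methylene group, and that methylene leads to the carbonyl carbon of a dimethylamide group. Two bonds form and none breaks: C7-C2 closes at one end of the chain, and C6-C3 closes at the other. C7-N5 drops to a single bond, and C2-C3 goes from triple to double. The product has a new ring of five atoms, in which N5 is a neutral amine nitrogen, C6 and C7 are neutral ring methylene groups, and C2 and C3 are the two carbons of the ring's double bond.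

Of this reaction's class 39 reactions are computed by us and summarised on a card (the numbers of one class's reactions, counted together); each is, as drawn, a 1,3-dipolar cycloaddition of an azomethine ylide to an alkyne; these reactions all pair an azomethine ylide with a terminal alkyne; the card takes, of each reaction, the path that bonds the substituted carbon of the alkyne to an unsubstituted carbon end of the dipole; in all they have 7 to 11 non-hydrogen atoms. At ωB97M-V/def2-TZVP//B3LYP-D3(BJ)/def2-SVP in the gas phase, all energies are electronic; a barrier counts from the separated molecules. Eight of ten barriers of the card lie between -2.4 kcal/mol and 1.9 kcal/mol; the median is -0.1 kcal/mol. The card's test on itself: each member is left out in turn and given the median of the others; the mean absolute error is 1.7 kcal/mol, and 69% of the estimates lie within two kcal/mol. For this reaction the estimate, the median of the other members, is -0.1 kcal/mol. Computed for this reaction itself, the barrier is -0.5 kcal/mol. Counted from the separated molecules this barrier is negative: the two first bind to a complex, and the saddle point still lies below where they started. This reaction's barrier falls inside the span of eight of ten of the card's barriers. The estimate stands 0.4 kcal/mol too high, which is smaller than the 1.7 kcal/mol that the card errs by on the mean. Of the two forming bonds the card counts, in each reaction, the shorter and the longer; at the saddle point, the shorter forming bond (C7-C2 here) spans 2.39 Å to 2.53 Å over the card's middle eight tenths, is estimated at 2.51 Å and calculated at 2.52 Å; the longer forming bond (C6-C3 here) spans 2.51 Å to 2.66 Å over the card's middle eight tenths, is estimated at 2.55 Å and calculated at 2.53 Å.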